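Take the step as drawn, `Br[C:2]([CH:9]=[C:7]=[O:3])=[O:1].FC(F)(F)/[N:10]=[CH:4]/c1ccccc1>>FC(F)(F)[N:10]1[C:7](=[O:3])[CH:9]=[C:2](Br)[O:1][C@H:4]1c1ccccc1`, and look at what sits on the reacting atoms. In the bromine-bearing partner, C2 carries the bromine atom and a double bond to O1, and its third neighbour is C9, a carbon with a single hydrogen. C9 is double-bonded to C7, and C7 is double-bonded in turn to O3, so C7 is a carbon with two double bonds and no substituent. In the other partner, N10 carries the trifluoromethyl group and a double bond to C4, and C4 carries one hydrogen and the phenyl group.

What does the product tell you? Count round its ring: N10, C7, C9, C2, O1, C4 and back to N10. That is a six-membered ring, built from the four-atom chain O1, C2, C9, C7 and the two-atom unit C4, N10.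

Which bonds have to appear? Two bonds form, and no bond breaks. O1-C4 forms, joining the oxygen to the carbon that bears the phenyl group. C7-N10 forms, joining the end of the chain to the nitrogen that bears the trifluoromethyl group.

And what becomes of the bonds in between? C2-C9 rises to a double bond, while O1-C2 drops to a single bond and C9-C7 drops to a single bond. C4-N10 drops to a single bond in the same step. The bromine atom stays on C2, and C9 keeps its hydrogen and stands between C2 and C7 in the ring. C7 now bears O3, C9 and N10. C4 bears O1, N10, the hydrogen and the phenyl group, and the product is drawn with one configuration at that carbon.

How high is the saddle point between these structures? No structure was relaxed in a solvent: each number there rests on single points at the gas-phase geometries and is set against the gas phase; energies are electronic, at B3LYP-D3(BJ)/def2-SVP, the barrier counted from the complex of the two partners; 0.5 kcal/mol or less counts as about the same. The calculation gives this step a barrier of 7.5 kcal/mol in the gas phase. With the conductor-like model, acetonitrile lowers the barrier by 1.1 kcal/mol; toluene lowers it by 0.6 kcal/mol. With SMD, acetonitrile lowers the barrier by 1.7 kcal/mol; toluene lowers it by 1.4 kcal/mol. The two continuum models part most for toluene: SMD gives a barrier 0.8 kcal/mol lower than the conductor-like model. Charges are IAO charges. The labelled atoms are O1, C2, C9, C7 and O3 of the bromine-bearing partner and C4 and N10 of the other: O1-C4 and C7-N10 are the new bonds, and C2-C9, O1-C2, C9-C7 and C4-N10 change their order. The labelled atoms bear about as much charge, whatever its sign, at the transition state as at the reactant end of the path. Take 100 steps computed alike whose labelled atoms bear about as much charge, signs aside, at the transition state: acetonitrile in the conductor-like model lowers the barrier in 46 of them, leaves it about the same in 36 and raises it in 18; this step is among the 46 with the lower barrier; in SMD acetonitrile lowers this step's barrier.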